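In `CCOC(=O)[C:6]1=[C:9](C)[CH2:4][S@@:3](=O)[O:1][CH2:8]1>>CCOC(=O)[C:6]([C:9](C)=[CH2:4])=[CH2:8].O=[S:3]=[O:1]` two bonds have to break, C4-S3 and C8-O1, and the drawing shows no new bond between atoms that were apart. The other changes lie in bonds that stay. C4-C9 rises to a double bond and C6-C8 rises to a double bond, while C9-C6 drops to a single bond, and O1-S3 rises to a double bond in the sulfur dioxide. The ester group stays on C6 and the methyl group stays on C9. The step drawn here, read from left to right, is a retro-hetero-Diels-Alder loss of sulfur dioxide from a sultine to a diene.

At the saddle point of this step the reacting atoms form a ring of six atoms, and its shape is endo. That saddle point and the minima on both sides were optimised at B3LYP-D3(BJ)/def2-SVP; each further level here is a single point on those geometries. Two questions are open for this case. How high does the saddle point stand above the reactant, and what is the reaction energy between the separate molecules? And how far do those numbers differ when the basis set changes, and when the functional changes as well?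

What follows is electronic energy at B3LYP-D3(BJ)/def2-SVP in the gas phase, with each barrier counted from the reactant at its lowest located minimum, wherever nothing else is named. For the climb to the saddle point the calculation gives a 19.1 kcal/mol barrier in electronic energy above the reactant at its lowest located minimum at B3LYP-D3(BJ)/def2-SVP in the gas phase. The two sides of the reaction stand apart by an 18.9 kcal/mol reaction energy in electronic energy between the separate, relaxed molecules of the two sides at B3LYP-D3(BJ)/def2-SVP in the gas phase.

The first comparison changes the basis set alone. Its single points yield a 14.7 kcal/mol barrier in electronic energy above the reactant at its lowest located minimum at B3LYP-D3(BJ)/def2-TZVP//B3LYP-D3(BJ)/def2-SVP in the gas phase. From B3LYP-D3(BJ)/def2-SVP to B3LYP-D3(BJ)/def2-TZVP//B3LYP-D3(BJ)/def2-SVP the barrier, counted from the reactant at its lowest located minimum, falls by 4.4 kcal/mol; both barriers are in electronic energy in the gas phase. For the separate molecules the same single points yield an 8.3 kcal/mol reaction energy in electronic energy between the separate, relaxed molecules of the two sides at B3LYP-D3(BJ)/def2-TZVP//B3LYP-D3(BJ)/def2-SVP in the gas phase.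

The next level keeps that basis set and takes another functional, PBE0-D3(BJ)/def2-TZVP. For the saddle point it yields a 20.9 kcal/mol barrier in electronic energy above the reactant at its lowest located minimum at PBE0-D3(BJ)/def2-TZVP//B3LYP-D3(BJ)/def2-SVP in the gas phase. From B3LYP-D3(BJ)/def2-SVP to PBE0-D3(BJ)/def2-TZVP//B3LYP-D3(BJ)/def2-SVP the barrier, counted from the reactant at its lowest located minimum, rises by 1.8 kcal/mol; both barriers are in electronic energy in the gas phase. Between the two sides it yields a 17.1 kcal/mol reaction energy in electronic energy between the separate, relaxed molecules of the two sides at PBE0-D3(BJ)/def2-TZVP//B3LYP-D3(BJ)/def2-SVP in the gas phase.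

A third functional on the same basis set completes the comparison: ωB97M-V/def2-TZVP. For the two sides of the reaction this single point yields a 12.1 kcal/mol reaction energy in electronic energy between the separate, relaxed molecules of the two sides at ωB97M-V/def2-TZVP//B3LYP-D3(BJ)/def2-SVP in the gas phase. For the saddle point it yields a 22.9 kcal/mol barrier in electronic energy above the reactant at its lowest located minimum at ωB97M-V/def2-TZVP//B3LYP-D3(BJ)/def2-SVP in the gas phase. From B3LYP-D3(BJ)/def2-SVP to ωB97M-V/def2-TZVP//B3LYP-D3(BJ)/def2-SVP the barrier, counted from the reactant at its lowest located minimum, rises by 3.8 kcal/mol; both barriers are in electronic energy in the gas phase.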